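`CC[C:8]1=[C:4](C(F)(F)F)[O:10][C:2](=[O:6])[C:3]1=[O:1]`

An ethyl group sits on C8 and a trifluoromethyl group on C4, and these two carbons share the double bond of a five-membered ring. O10 links C4 to C2 in that ring, and C2 and C3 are both carbonyl carbons, carrying O6 and O1. The step runs `CC[C:8]1=[C:4](C(F)(F)F)[O:10][C:2](=[O:6])[C:3]1=[O:1]>>CC[C:8]([C:4](C(F)(F)F)=[O:10])=[C:3]=[O:1].[C-:2]#[O+:6]`.

The step drawn here, read from left to right, is a loss of carbon monoxide from a furan-2,3-dione to an alpha-oxoketene.

Which bonds have to change? O10-C2 breaks and C2-C3 breaks, so C2 leaves the ring with O6 as carbon monoxide. No new bond forms between separate atoms. In the open chain that stays, O10-C4 rises to a double bond, C8-C4 drops to a single bond and C3-C8 rises to a double bond; in the carbon monoxide that leaves, C2-O6 rises to a triple bond. C8 keeps its ethyl group, and C4 keeps its trifluoromethyl group.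

How high does the saddle point of this change lie, and how far apart are the two sides? The saddle point and the minima on both sides were optimised at B3LYP-D3(BJ)/def2-SVP, and each other level here is a single point on those geometries. The level is B3LYP-D3(BJ)/def2-SVP in the gas phase and the energies are given in electronic energy, unless something else is named; a barrier is counted from the reactant at its lowest located minimum. The calculation finds a barrier of 28.4 kcal/mol in electronic energy above the reactant at its lowest located minimum at B3LYP-D3(BJ)/def2-SVP in the gas phase. Between the ring and its two products stands a reaction energy of 18.4 kcal/mol in electronic energy between the separate, relaxed molecules of the two sides at B3LYP-D3(BJ)/def2-SVP in the gas phase.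

What does B3LYP/6-31G(d) give for the same step? Its single points yield a barrier of 27.6 kcal/mol in electronic energy above the reactant at its lowest located minimum at B3LYP/6-31G(d)//B3LYP-D3(BJ)/def2-SVP in the gas phase. For the two sides they yield a reaction energy of 15.2 kcal/mol in electronic energy between the separate, relaxed molecules of the two sides at B3LYP/6-31G(d)//B3LYP-D3(BJ)/def2-SVP in the gas phase. Going from B3LYP-D3(BJ)/def2-SVP to B3LYP/6-31G(d)//B3LYP-D3(BJ)/def2-SVP, in electronic energy in the gas phase, moves the barrier, counted from the reactant at its lowest located minimum, by 0.8 kcal/mol, which counts as about the same.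

And M06-2X/def2-TZVP? The saddle point now comes out with a barrier of 28.7 kcal/mol in electronic energy above the reactant at its lowest located minimum at M06-2X/def2-TZVP//B3LYP-D3(BJ)/def2-SVP in the gas phase. The ring and its products are separated by a reaction energy of 11.2 kcal/mol in electronic energy between the separate, relaxed molecules of the two sides at M06-2X/def2-TZVP//B3LYP-D3(BJ)/def2-SVP in the gas phase. Going from B3LYP-D3(BJ)/def2-SVP to M06-2X/def2-TZVP//B3LYP-D3(BJ)/def2-SVP, in electronic energy in the gas phase, moves the barrier, counted from the reactant at its lowest located minimum, by 0.3 kcal/mol, which counts as about the same.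

What remains is ωB97X-D/6-311+G(d,p). The loss of carbon monoxide here has a barrier of 29.3 kcal/mol in electronic energy above the reactant at its lowest located minimum at ωB97X-D/6-311+G(d,p)//B3LYP-D3(BJ)/def2-SVP in the gas phase. The two sides of the step stand apart by a reaction energy of 13.0 kcal/mol in electronic energy between the separate, relaxed molecules of the two sides at ωB97X-D/6-311+G(d,p)//B3LYP-D3(BJ)/def2-SVP in the gas phase. Going from B3LYP-D3(BJ)/def2-SVP to ωB97X-D/6-311+G(d,p)//B3LYP-D3(BJ)/def2-SVP, in electronic energy in the gas phase, moves the barrier, counted from the reactant at its lowest located minimum, by 0.9 kcal/mol, which counts as about the same.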